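Read the groups on the reacting atoms first, in `CC[N+:7](=[CH2:9])[O-:8].C[C:2](CO)=[CH2:5]>>CC[N:7]1[CH2:9][C@@:2](C)(CO)[CH2:5][O:8]1`. In the left-hand molecule, C9 is a bare methylene end, double-bonded to N7. N7 carries an ethyl group and O8; N7 bears the positive charge and O8 the negative one. In the other molecule, C5 is a bare methylene end too, and C2 next to it carries a methyl group and a hydroxymethyl group. Two bonds form, C9-C2 and O8-C5, and a ring of five atoms closes through N7. C9-N7 drops to a single bond, and so does C2-C5. C2 ends up with four carbons on it, a quaternary centre.

The step drawn here, read from left to right, is a 1,3-dipolar cycloaddition of a nitrone to an alkene.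

The forecaster reasoned that neither partner was strongly activated. It judged the alkene a plain one with no conjugating group and the nitrone a simple aliphatic one. The forecaster judged the barrier by other unactivated pairs. The forecaster reasoned that bonding to C2 should push the barrier up a little, since C2 carries two groups and must become a quaternary centre. For the energy of the whole step, the forecaster reasoned that two new single bonds should pay for the two pi bonds lost. It expected ring closure and the new quaternary carbon to give back part of that gain. It expected a disubstituted alkene to release somewhat less than a terminal one. It still expected a clearly downhill step.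

Now the calculation has its say. Unless something else is named, an energy here is an electronic energy at ωB97M-V/def2-TZVP on geometries from B3LYP-D3(BJ)/def2-SVP in the gas phase, and a barrier is counted from the separated molecules. The calculation gives the step a 16.0 kcal/mol barrier in electronic energy above the separated molecules at ωB97M-V/def2-TZVP//B3LYP-D3(BJ)/def2-SVP in the gas phase. The blind forecast of 15.0 kcal/mol for the barrier in electronic energy above the separated molecules at ωB97M-V/def2-TZVP//B3LYP-D3(BJ)/def2-SVP in the gas phase lies 1.0 kcal/mol under the calculated value and counts as a hit.

A barrier is a difference between two points on the path, and the lower point can be chosen. Separated molecules are one choice. The complex that the two partners form at the reactant end of the path is another. That start gives a 25.5 kcal/mol barrier in electronic energy above the complex of the two partners at ωB97M-V/def2-TZVP//B3LYP-D3(BJ)/def2-SVP in the gas phase. Counted from the complex of the two partners the barrier in electronic energy at B3LYP-D3(BJ)/def2-SVP in the gas phase is 13.7 kcal/mol higher than counted from the separated molecules. The depth of the complex is no sharp number here: in a double-zeta basis close partners borrow each other's basis functions, and that lowers both the complex and the transition state by a few kcal/mol against the separated molecules.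

Now the method, with the geometries left alone. The barrier in electronic energy above the separated molecules in the gas phase, always with the saddle point and the minima on both sides as optimised at B3LYP-D3(BJ)/def2-SVP, comes to 9.9 kcal/mol at B3LYP-D3(BJ)/def2-SVP, 10.0 kcal/mol at B3LYP-D3(BJ)/6-31G(d), 14.7 kcal/mol at M06-2X/6-311+G(d,p), 11.6 kcal/mol at M06-2X/6-31G(d) and 16.0 kcal/mol at ωB97M-V/def2-TZVP. Three shifts come out of that line-up. First, set against B3LYP-D3(BJ)/def2-SVP, B3LYP-D3(BJ)/6-31G(d)//B3LYP-D3(BJ)/def2-SVP moves the barrier, counted from the separated molecules, by 0.1 kcal/mol, which counts as about the same, both in electronic energy in the gas phase. Second, set against B3LYP-D3(BJ)/def2-SVP, M06-2X/6-31G(d)//B3LYP-D3(BJ)/def2-SVP raises the barrier, counted from the separated molecules, by 1.7 kcal/mol, both in electronic energy in the gas phase. Third, set against B3LYP-D3(BJ)/def2-SVP, M06-2X/6-311+G(d,p)//B3LYP-D3(BJ)/def2-SVP raises the barrier, counted from the separated molecules, by 4.8 kcal/mol, both in electronic energy in the gas phase.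

Where does the step lead? The product is the ring `CCN1C[C@@](C)(CO)CO1`. The path ends with a reaction energy in electronic energy between the minima at the two ends of the path at ωB97M-V/def2-TZVP//B3LYP-D3(BJ)/def2-SVP in the gas phase that comes to -23.9 kcal/mol. The same path shows a reaction energy in electronic energy between the minima at the two ends of the path at B3LYP-D3(BJ)/def2-SVP in the gas phase that comes to -16.9 kcal/mol. The two sides have a reaction energy in electronic energy between the separate, relaxed molecules of the two sides at ωB97M-V/def2-TZVP//B3LYP-D3(BJ)/def2-SVP in the gas phase that comes to -33.9 kcal/mol. The blind forecast of -27.0 kcal/mol for the reaction energy in electronic energy between the separate, relaxed molecules of the two sides at ωB97M-V/def2-TZVP//B3LYP-D3(BJ)/def2-SVP in the gas phase lies 6.9 kcal/mol over the calculated value.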